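`Cl[B:9](Cl)[CH2:1]/[CH:6]=[CH:3]/C1CCCC1>>Cl[B:9](Cl)[C@H:3](C1CCCC1)[CH:6]=[CH2:1]`

`N#CC/[CH:3]=[CH:6]/[CH2:1][B:9](Cl)Cl>>N#CC[C@H:3]([CH:6]=[CH2:1])[B:9](Cl)Cl`

The two reactions drawn here belong to one class: read from left to right, each is a 1,3-borotropic shift of an allylboron compound.

The same framework underlies both reactions: boron B9, bearing two chlorine atoms, is attached to the methylene carbon C1 of a three-carbon chain, and a double bond joins C6 to C3. For the cyclopentyl member and the cyanomethyl member alike, B9-C3 forms and B9-C1 breaks in the same step, so boron ends up at the opposite end of the chain. C6-C3 drops to a single bond, and C1-C6 rises to a double bond. The two chlorine atoms stay on boron.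

The one group that differs stands on C3, an atom that gains a bond to boron. In the cyclopentyl member, C3 carries a cyclopentyl group through one ring carbon. This saturated ring holds five carbon atoms. In the cyanomethyl member, C3 carries a methylene carbon, and the cyano group stands on that methylene carbon, one atom removed from C3.

Each product is an isomer of its reactant. C3 now bears boron, hydrogen, the varied group and C6, and C6 and C1 form a terminal vinyl group.

Both kinds of energy are computed on one set of geometries, optimised at B3LYP-D3(BJ)/def2-SVP, with the harmonic frequencies from there; a gap is called only where it is larger than 1.0 kcal/mol; for either member a barrier is the height above the reactant at its lowest located minimum; the level B3LYP-D3(BJ)/def2-SVP and the gas phase apply to every barrier here; the zero-point-corrected energy is the electronic energy plus the zero-point energy of the harmonic vibrations.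

The cyclopentyl member's barrier stands at 23.3 kcal/mol and the cyanomethyl member's at 24.7 kcal/mol in electronic energy: the cyclopentyl member has the lower barrier, by 1.4 kcal/mol.

In the zero-point-corrected energy, the cyclopentyl member has a barrier of 23.0 kcal/mol and the cyanomethyl member one of 24.7 kcal/mol: the two lie 1.7 kcal/mol apart, and the cyclopentyl member has the lower barrier.

The barriers move by -0.3 kcal/mol for the cyclopentyl member and by 0.0 kcal/mol for the cyanomethyl member between electronic energy and the zero-point-corrected energy: the gap (the cyanomethyl member's barrier less the cyclopentyl member's) goes from +1.4 kcal/mol to +1.7 kcal/mol and so moves by 0.3 kcal/mol.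

Over 130 counted pairs, made of 95 reactions of this class, the median size of a barrier's move is 0.5 kcal/mol, that of a gap's move 0.3 kcal/mol; 0.6 kcal/mol or less is the move of eight gaps in ten; among the 88 pairs with a called gap in electronic energy the order is the same in the zero-point-corrected energy for 72, the other way round for none and too close to call for 16; this pair is among those counted.

As for a further pair of this class, the gap in electronic energy carries over to the zero-point-corrected energy as it is, within 0.6 kcal/mol in eight cases of ten; a single barrier moves further, though by less than twice as much: 0.5 kcal/mol in the median against 0.3 kcal/mol; these numbers leave aside how near the harmonic treatment comes to the truth.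

With 0.3 kcal/mol, the move of this pair's gap lies within the allowance of 0.6 kcal/mol; the pair's order holds: the cyclopentyl member has the lower barrier in electronic energy and in the zero-point-corrected energy.

How often such an estimate holds was counted on some computed cases of the class; for further cases it may hold less often.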